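`C[N:9]1[C:8](=[O:5])[C:7](=[O:2])[CH:3]=[C:1]1c1ccc(C=O)cc1`

The bonds to be made and broken, N9-C8 and C8-C7 among them, are read from the labels of this reaction: `C[N:9]1[C:8](=[O:5])[C:7](=[O:2])[CH:3]=[C:1]1c1ccc(C=O)cc1>>C/[N:9]=[C:1](\c1ccc(C=O)cc1)[CH:3]=[C:7]=[O:2].[C-:8]#[O+:5]`.

The step drawn here, read from left to right, is a loss of carbon monoxide from a pyrrole-2,3-dione to an imidoylketene.

What does the reactant carry at its reacting atoms? The reactant `C[N:9]1[C:8](=[O:5])[C:7](=[O:2])[CH:3]=[C:1]1c1ccc(C=O)cc1` has a five-membered ring of N9, C8, C7, C3 and C1. N9 is the ring nitrogen and bears a methyl group. C8 bears O5 as a carbonyl group and is bonded to N9 and C7. C7 bears O2 as another carbonyl group, so the two carbonyl carbons are direct neighbours in the ring. C3 bears one hydrogen and is double-bonded to C1. C1 is bonded to N9 and bears a phenyl ring, and the para position of that phenyl ring carries a formyl group.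

Which bonds are lost? Two bonds break, N9-C8 and C8-C7, and both of them are bonds to C8. As drawn, no new bond forms between atoms that were unconnected in the reactant. C8 keeps O5 alone.

Which of the remaining bonds change as drawn? N9-C1 rises to a double bond. C7-C3 rises to a double bond. C3-C1 drops to a single bond. C8-O5 rises to a triple bond. O2 stays on C7.

What is new in the products? The organic product `C/[N:9]=[C:1](/[CH:3]=[C:7]=[O:2])c1ccc(C=O)cc1` has no five-membered ring: it is an open chain with an imine nitrogen at N9, and a ketene end in which C7 bears double bonds to both C3 and O2. The other product `[C-:8]#[O+:5]` is carbon monoxide, with a formal negative charge on C8 and a formal positive charge on O5.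

Counted from the reactant at its lowest located minimum; in this class one molecule passes through the saddle point; all at B3LYP-D3(BJ)/def2-SVP, geometries and harmonic frequencies too, as an ideal gas at 298.15 K and 1 atm. The Gibbs free energy of activation is the electronic barrier plus the changes in zero-point energy and thermal enthalpy, plus the entropy term, which is minus the temperature times the change in entropy. This reaction's barrier: 45.0 kcal/mol in electronic energy, 40.1 kcal/mol in free energy; the correction is -4.9 kcal/mol. The entropy term alone comes to -2.1 kcal/mol: a single molecule keeps its translation and nearly all its rotation on the way to the saddle point. Four in five of 176 counted reactions of the class show a correction from -5.5 kcal/mol to -4.2 kcal/mol, median -4.8 kcal/mol; here it lies inside that range. Among these reactions a correction of -4.8 kcal/mol brought the electronic barrier to the one in free energy, within a margin of 0.7 kcal/mol, in at least four cases in five. Here: 45.0 kcal/mol less 4.8 kcal/mol leaves 40.2 kcal/mol, against 40.1 kcal/mol computed: 0.1 kcal/mol apart, inside the margin.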